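I start with the structures. The reactant is `C1CC([C:3](=[CH2:1])/[CH:8]=[CH:9]\[CH3:2])C1`. C3 carries a cyclobutyl ring, a four-membered carbon ring joined through one of its carbons. C3 is also double-bonded to the methylene end C1 and single-bonded to C8. C8 is double-bonded to C9. C9 carries the methyl carbon C2, and H2 is one of the hydrogens on C2. The chain I care about runs C1, C3, C8, C9, C2, with H2 at the C2 end.

Now the product, `C1CC(/[C:3]([CH3:1])=[CH:8]/[CH:9]=[CH2:2])C1`. The former H2 sits on C1. C1 has become a methyl group on C3. C2 has become a terminal methylene end.

I list the changes. H2-C2 breaks. H2-C1 forms. C2-C9 rises to a double bond. C9-C8 drops to a single bond. C8-C3 rises to a double bond. C3-C1 drops to a single bond. One hydrogen moves from one end of the five-carbon chain to the other end, and the double bonds shift along. The cyclobutyl ring stays as drawn on both sides.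

My questions. Where on the path does the transition state lie? How does the breaking of one bond to H2 stand against the making of the other at that place? How high is the barrier? Do the bonds change in one go or in separate stages?

Conventions before any number. For the bonds, bond orders are Wiberg bond orders in the IAO basis. For the energies, what follows is electronic energy at B3LYP-D3(BJ)/def2-SVP in the gas phase wherever nothing else is named, with each barrier counted from the minimum at the reactant end of the path.

I walk from the reactant end and watch H2 between its two carbons. I look at both distances and both bond orders: at 27% of the stretch of the path in which the bonds change the electronic energy at B3LYP-D3(BJ)/def2-SVP in the gas phase is 23.5 kcal/mol above the minimum at the reactant end of the path, with H2-C1 at 1.78 Å (bond order 0.13), H2-C2 at 1.15 Å (0.81).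

Next I want the top of the path. In the calculation, the transition state lies at 50% of the stretch of the path in which the bonds change. I look at H2 again at that spot: at 50% of the stretch of the path in which the bonds change the electronic energy at B3LYP-D3(BJ)/def2-SVP in the gas phase is 33.3 kcal/mol above the minimum at the reactant end of the path, with H2-C1 at 1.44 Å (bond order 0.46), H2-C2 at 1.43 Å (0.47). On the balance between the two bonds to H2, at the transition state, H2-C2 and H2-C1 are about equally far along. As for the character of this saddle point, judged by how far the bond changes have come, the transition state is central.

The stage question comes next. Along the path the bonds change in one stage.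

Now the height. The path itself has a barrier in electronic energy above the minimum at the reactant end of the path at B3LYP-D3(BJ)/def2-SVP in the gas phase that comes to 33.3 kcal/mol. A single point on the same geometries yields a barrier in electronic energy above the minimum at the reactant end of the path at ωB97M-V/def2-TZVP//B3LYP-D3(BJ)/def2-SVP in the gas phase that comes to 37.7 kcal/mol.

One place is left to visit, close to the product end of the stretch. There I check where H2 stands relative to C1 and to C2, and what the energy is: at 96% of the stretch of the path in which the bonds change the electronic energy at B3LYP-D3(BJ)/def2-SVP in the gas phase is 14.1 kcal/mol above the minimum at the reactant end of the path, with H2-C1 at 1.11 Å (bond order 0.89), H2-C2 at 2.01 Å (0.05).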